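`COC(=O)[N+:8](=[O:4])[O-:6].C[CH:9]=[CH2:1]`

Let us look at what sits on the reacting atoms. N8 carries the methoxycarbonyl group and the two oxygens O4 and O6. On the alkene, C1 is a methylene end and C9 carries the one group that varies: methyl in one reaction, methoxy in the other. We write the two out as `COC(=O)[N+:8](=[O:4])[O-:6].C[CH:9]=[CH2:1]>>COC(=O)[N:8]1[O:4][CH2:1][C@@H:9](C)[O:6]1` and `COC(=O)[N+:8](=[O:4])[O-:6].CO[CH:9]=[CH2:1]>>COC(=O)[N:8]1[O:4][CH2:1][C@H:9](OC)[O:6]1`. O4-C1 forms and O6-C9 forms, closing a ring of five atoms: N8, O4, C1, C9 and O6. So the change sits right on C9, an atom that gains a bond.

From these structures one would expect the nitro partner to be strongly electron-poor, with the alkene donating into it. The forecaster reasoned that the decisive question was which alkene would be the better donor at the carbons that bond. It expected a methoxy group to be a much stronger donor than a methyl group, with the oxygen lone pair pushing electron density onto C1. It argued that the methoxy oxygen would stabilise positive charge on C9 directly, and that methyl would do so only weakly. The forecaster concluded that the methoxy member should have the lower barrier, and it guessed the size of the gap as well.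

What follows is electronic energy at ωB97M-V/def2-TZVP on geometries from B3LYP-D3(BJ)/def2-SVP in the gas phase wherever nothing else is named, with each barrier counted from the separated molecules. On the direction of the effect, the blind forecast that the methoxy member would have the lower barrier holds: the barrier in electronic energy above the separated molecules at ωB97M-V/def2-TZVP//B3LYP-D3(BJ)/def2-SVP in the gas phase for the methyl member, 22.8 kcal/mol, is higher than that for the methoxy member, 19.3 kcal/mol. The blind forecast of 4.0 kcal/mol for the gap by which the methoxy member would lie below the other, both barriers taken in electronic energy above the separated molecules at ωB97M-V/def2-TZVP//B3LYP-D3(BJ)/def2-SVP in the gas phase, came out 0.5 kcal/mol too large, which counts as a hit. From one member to the other, the calculation finds that the barrier in electronic energy above the separated molecules at ωB97M-V/def2-TZVP//B3LYP-D3(BJ)/def2-SVP in the gas phase of the methoxy member lies 3.5 kcal/mol below that of the methyl member.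

Now we go to the two saddle points, both endo, with the reacting atoms in a ring of five. The bond orders are of Wiberg's kind, in the IAO basis and the charges are IAO charges, at B3LYP-D3(BJ)/def2-SVP. The transition state is central in both members. C9 carries the group, and we begin with the bond it makes to O6. O6-C9 at the transition state of the methoxy member, 2.08 Å, is longer than that bond at the transition state of the methyl member, 2.01 Å. We turn to the methylene end. O4-C1 at the transition state of the methyl member, 1.95 Å, is longer than that bond at the transition state of the methoxy member, 1.91 Å. Within the methyl member, O6-C9 at the transition state of the methyl member, 2.01 Å, is longer than O4-C1, 1.95 Å, and O4-C1 and O6-C9 are about equally far along at the transition state of the methyl member. Within the methoxy member, O4-C1 at the transition state of the methoxy member, 1.91 Å, is shorter than O6-C9, 2.08 Å.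

What about the charges on the two atoms of the bond at the substituted carbon? The charge on C9 at the transition state of the methyl member, -0.05 e, is more negative than that at the transition state of the methoxy member, 0.11 e, and the charge on O6 at the transition state of the methoxy member, -0.38 e, is more negative than that at the transition state of the methyl member, -0.34 e. At the methylene end of the ring, the two members are about the same in the charge on O4 and the charge on C1, all at the transition state. As for where the step ends, the reaction energy in electronic energy between the separate, relaxed molecules of the two sides at ωB97M-V/def2-TZVP//B3LYP-D3(BJ)/def2-SVP in the gas phase for the methoxy member, -25.1 kcal/mol, is lower than that for the methyl member, -21.6 kcal/mol. We can also set down a second pair of barriers: the barrier in electronic energy above the separated molecules at B3LYP-D3(BJ)/def2-SVP in the gas phase for the methyl member, 16.5 kcal/mol, is higher than that for the methoxy member, 12.1 kcal/mol.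

Does the O6-C9 distance at the transition state go along with the barrier here?

In this pair the lower barrier in electronic energy above the separated molecules at ωB97M-V/def2-TZVP//B3LYP-D3(BJ)/def2-SVP in the gas phase goes with the longer O6-C9 distance at the transition state.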